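In `C=[C:7]=[C:5](C)[C:3](=[O:4])[O:8]N>>C=[C:7]([O:8]N)[C:5](C)=[C:3]=[O:4]` you have O8-C7 to make and C3-O8 to break. Sorted by what happens to the bonds, this step stands with steps that start from one molecule, from two public data sets, recomputed alike, in which likewise a carbon-oxygen bond forms, a carbon-oxygen bond breaks, a carbon-carbon single bond becomes a double bond and a carbon-carbon double bond becomes a single bond. Membership goes by the changing bonds and by which of them share an atom, not by what else the molecule bears; the largest member has 10 non-hydrogen atoms. What are you starting from? The reactant is an ester of an allene acid: C3 is the carbonyl carbon, double-bonded to O4 and single-bonded to O8, and O8 carries an amino group. C3 is bonded to C5, which bears a methyl group and is double-bonded to C7, the central carbon of the allene. C7 is double-bonded in turn to a methylene end. What does the change mean for O8? It leaves C3 for C7 and takes its amino group with it. And what happens along the carbon chain? C5-C7 drops to a single bond, and C3-C5 rises to a double bond. What do you find at the saddle point? Four of the five labelled atoms form a ring there, and the other lies outside it. What is new in the product? It is a ketene: C3 is now double-bonded to both C5 and O4, and C7 now bears O8 with its amino group through a single bond. On geometries from B3LYP-D3(BJ)/def2-SVP throughout: electronic energies in the gas phase, with barriers from the minimum at the reactant end of the path. This step's barrier is 43.0 kcal/mol at B3LYP/def2-SVP and 42.4 kcal/mol at B3LYP-D3(BJ)/def2-SVP: it moves by -0.6 kcal/mol. Of its class 302 steps are computed alike: for them that move has a median of -0.4 kcal/mol, and eight of ten lie between -1.1 kcal/mol and +0.2 kcal/mol: this step lies inside that span. A small median move, -0.4 kcal/mol: the allowance is what to mind; take the barrier at B3LYP/def2-SVP of a next step computed alike and add the median of its class; the barrier at B3LYP-D3(BJ)/def2-SVP should lie within 0.7 kcal/mol of that: in the class itself that held for eight of ten or more of the steps. Left as it stands, this step's 43.0 kcal/mol at B3LYP/def2-SVP lies 0.6 kcal/mol from its barrier at B3LYP-D3(BJ)/def2-SVP; adding the median gives 42.6 kcal/mol and leaves 0.2 kcal/mol: within the allowance. This step belongs to the 302 steps counted.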